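`O=[C:6]([N:5]=[N+:3]=[N-:2])[C:4]1(c2ccccc2Cl)CC1`

Start with the drawings. Both starting materials are acyl azides in which the carbonyl carbon C6 is bonded to the azide nitrogen N5 and to C4, a quaternary carbon of a cyclopropane ring that also bears an aryl group. The 2-chlorophenyl member is `[N-]=[N+]=NC(=O)C1(c2ccccc2Cl)CC1` and the 3,5-difluorophenyl member is `[N-]=[N+]=NC(=O)C1(c2cc(F)cc(F)c2)CC1`. Labelled on the reacting atoms, the first one runs `O=[C:6]([N:5]=[N+:3]=[N-:2])[C:4]1(c2ccccc2Cl)CC1>>[N:2]#[N:3].O=[C:6]=[N:5][C:4]1(c2ccccc2Cl)CC1`, and the second differs only in the ring. C4-N5 forms, C4-C6 breaks and N5-N3 breaks; dinitrogen leaves and an isocyanate remains. The one change is the aryl group, and it stands directly on C4, an atom that takes part in two of these bonds. The chlorine sits on the ring carbon next to the point of attachment, and the two fluorines sit on the meta ring carbons.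

From the structures alone, the forecaster reasoned that a migrating carbon should move more readily when it is richer in electrons. It reasoned that the aryl ring would act on C4 mostly by induction. The two meta fluorines were expected to withdraw strongly, and that should leave C4 poor in electrons and push the barrier up. One ortho chlorine should withdraw less than two fluorines, and it might also give a little electron density back to the ring. The forecaster concluded that the 2-chlorophenyl member would have the lower barrier, and it guessed at the size of the gap.

The level is ωB97M-V/def2-TZVP//B3LYP-D3(BJ)/def2-SVP in the gas phase and the energies are given in electronic energy, unless something else is named; a barrier is counted from the reactant at its lowest located minimum. On the ranking of the two members, the blind forecast that the 2-chlorophenyl member would have the lower barrier does not hold: the barrier in electronic energy above the reactant at its lowest located minimum at ωB97M-V/def2-TZVP//B3LYP-D3(BJ)/def2-SVP in the gas phase for the 3,5-difluorophenyl member, 30.7 kcal/mol, is lower than that for the 2-chlorophenyl member, 32.2 kcal/mol. The blind forecast of 0.7 kcal/mol for the gap by which the 2-chlorophenyl member would lie below the other, both barriers taken in electronic energy above the reactant at its lowest located minimum at ωB97M-V/def2-TZVP//B3LYP-D3(BJ)/def2-SVP in the gas phase, came out 2.2 kcal/mol too large. In the calculation, the barrier in electronic energy above the reactant at its lowest located minimum at ωB97M-V/def2-TZVP//B3LYP-D3(BJ)/def2-SVP in the gas phase of the 2-chlorophenyl member lies 1.5 kcal/mol above that of the 3,5-difluorophenyl member.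

What do the transition states look like with these two rings on C4? Bond orders are Wiberg bond orders in the IAO basis, at B3LYP-D3(BJ)/def2-SVP. The aryl group stands on C4. The bonds to ask about are C4-N5 and C4-C6, both at that atom, and then N5-N3, one atom off. The two members are about the same in the C4-N5 distance, the C4-C6 distance, the N5-N3 distance, the mean share of their change in bond order that the three forming and breaking bonds have made and the synchronicity, all at the transition state. The transition state is early in both members. Setting N5-N3 beside the two bonds at C4, N5-N3 is further along than C4-N5 at the transition state of the 2-chlorophenyl member, and N5-N3 is further along than C4-C6 at the transition state of the 2-chlorophenyl member. For the other ring, at the transition state of the 3,5-difluorophenyl member, C4-N5 is less advanced than N5-N3, and at the transition state of the 3,5-difluorophenyl member, C4-C6 is less advanced than N5-N3.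

The step ends at the isocyanate and dinitrogen, and the reaction energy in electronic energy between the separate, relaxed molecules of the two sides at ωB97M-V/def2-TZVP//B3LYP-D3(BJ)/def2-SVP in the gas phase for the 3,5-difluorophenyl member, -49.8 kcal/mol, and that for the 2-chlorophenyl member, -49.4 kcal/mol, are about the same. Last comes a second pair of barriers, where the barrier in electronic energy above the reactant at its lowest located minimum at B3LYP-D3(BJ)/def2-SVP in the gas phase for the 3,5-difluorophenyl member, 38.5 kcal/mol, is lower than that for the 2-chlorophenyl member, 40.0 kcal/mol.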